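A: The forecaster pictured a carbon group crossing from one atom to its neighbour in this step: `CC[CH2:9][C:7](=[O:1])[N-:4][N+:3](C)(C)C>>CC[CH2:9][N:4]=[C:7]=[O:1].C[N:3](C)C`.

B: What stands where in the drawing?

A: C7 carries O1, N4 and the propyl chain through C9. N4 carries the formal negative charge and is bonded to N3, which carries the formal positive charge and three methyl groups. The right side holds `CCCN=C=O` and `CN(C)C`.

B: Which bonds must change?

A: C9-N4 forms, C9-C7 breaks and N4-N3 breaks. C7-N4 rises to a double bond.

A: The step drawn here, read from left to right, is a Curtius-type rearrangement of an N-acyl aminimide, the carbon group passing from the acyl carbon to nitrogen as the tertiary amine leaves.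

B: What did the forecaster make of the climb?

A: The forecaster reasoned that a primary alkyl carbon would have no special ability to stabilise positive or bridging character. The migration should be reasonably demanding on that count.

B: Was there anything that would ease it?

A: The forecaster thought that the weak nitrogen-nitrogen bond would help. It reasoned that the departing amine would be an excellent leaving group. The developing isocyanate was thought to be strongly stabilised. The forecaster inferred a barrier from that balance of cost and help.

B: Where should the atoms stand at the saddle point?

A: The forecaster pictured C9 bridging C7 and N4, roughly midway between its old and new partners. It expected C9-C7 to be stretched and C9-N4 to be still long. The forecaster concluded that bond making and bond breaking would be equally far along, and that the transition state would sit centrally on the path.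

B: Good. What do the energies look like?

A: Energies are given in electronic energy at ωB97M-V/def2-TZVP//B3LYP-D3(BJ)/def2-SVP in the gas phase, unless something else is named, and a barrier is counted from the reactant at its lowest located minimum. The step comes out with a reaction energy in electronic energy between the separate, relaxed molecules of the two sides at ωB97M-V/def2-TZVP//B3LYP-D3(BJ)/def2-SVP in the gas phase that comes to -15.0 kcal/mol.

B: And the climb?

A: With the saddle point and the minima on both sides kept as optimised at B3LYP-D3(BJ)/def2-SVP, the barrier in electronic energy above the reactant at its lowest located minimum in the gas phase comes to 33.2 kcal/mol at B3LYP-D3(BJ)/def2-SVP, 29.5 kcal/mol at B3LYP/6-31G(d), 31.8 kcal/mol at B3LYP-D3(BJ)/6-31G(d), 34.9 kcal/mol at PBE0-D3(BJ)/def2-TZVP and 37.1 kcal/mol at ωB97M-V/def2-TZVP. The blind forecast of 32.0 kcal/mol for the barrier in electronic energy above the reactant at its lowest located minimum at ωB97M-V/def2-TZVP//B3LYP-D3(BJ)/def2-SVP in the gas phase lies 5.1 kcal/mol under the calculated value.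

B: What do the distances do along the path?

A: The optimised structures have a C9-C7 distance of 1.53 Å at the reactant end of the path and a C9-C7 distance of 1.78 Å at the transition state. The forecast of 1.95 Å for C9-C7 is 0.17 Å longer than the calculated value.

B: And the bond that forms?

A: The saddle point has a C9-N4 distance of 2.02 Å. The forecast of 2.05 Å for C9-N4 is 0.03 Å longer than the calculated value and counts as a hit. The finished bond has a C9-N4 distance of 1.44 Å at the product end of the path.

B: What of the bond to the leaving amine?

A: The calculation pairs an N4-N3 distance of 1.47 Å at the reactant end of the path with an N4-N3 distance of 2.23 Å at the transition state.

B: How far has each bond come by then?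

A: The bond orders are of Wiberg's kind, in the IAO basis and the charges are IAO charges, at B3LYP-D3(BJ)/def2-SVP. The saddle point carries C9-N4 with a bond order of 0.34 at the transition state, C9-C7 with a bond order of 0.50 and N4-N3 with a bond order of 0.23. Comparing the two breaking bonds, the bond order of C9-C7 at the transition state, 0.50, is larger than that of N4-N3, 0.23.

B: And the two bonds at C7 that remain?

A: Those stand as C7-N4 with a bond order of 1.74 at the transition state and C7-O1 with a bond order of 1.67.

B: Where does the charge go?

A: For the leaving nitrogen the calculation sets N3 with a charge of 0.17 e at the reactant end of the path beside N3 with a charge of -0.13 e at the transition state. The receiving nitrogen has N4 with a charge of -0.47 e at the reactant end of the path beside N4 with a charge of -0.32 e at the transition state.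

B: How does the sequence run?

A: The path runs in one stage. Along the path N4-N3 changes before C9-N4, and along the path C9-C7 lags behind N4-N3.

B: Can you put that in terms of progress?

A: N4-N3 has covered 76% of the way to its product bond order at the transition state. C9-C7 has covered 48% of the way to its product bond order, and C9-N4 has covered 33% of the way to its product bond order. Bond breaking is thus ahead of bond making, against the forecast that the two would be equally far along. On average the three forming and breaking bonds stand at 52% of their change in bond order. The blind forecast that the transition state would be central holds: the transition state is central.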